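The ring of atoms in which the bonds change can be read from the reaction as drawn, `[N-:5]=[N+:8]=[O:3].c1cncc(C[C:4]#[CH:2])c1>>c1cncc(C[c:4]2[n:5][n:8][o:3][cH:2]2)c1`. At the saddle point, the reacting atoms O3, N8, N5, C4 and C2 form a ring of five atoms. N8 stands in the middle of the first molecule, with O3 and N5 at its ends. C2 carries the hydrogen of the triple bond, and C4 carries the methylene link to the pyridine ring. The drawing demands two new bonds: O3-C2 forms, and N5-C4 forms. As drawn, from left to right, this step is a 1,3-dipolar cycloaddition of nitrous oxide to an alkyne.

What has to be known before any barrier for this step can be quoted? The structures come first. The saddle point and the minima on both sides were optimised at B3LYP-D3(BJ)/def2-SVP, and every other level is a single point on those geometries. Two questions stay open. With the structures held fixed, how far does the barrier differ from level to level? And what is its value at each one? The convention has to be settled as well: here the level is B3LYP-D3(BJ)/def2-SVP in the gas phase, energies are told in electronic energy and a barrier is measured from the separated molecules, save where something else is named.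

Start with the levels that keep the basis set of the geometry. From B3LYP-D3(BJ)/def2-SVP to B3LYP/def2-SVP//B3LYP-D3(BJ)/def2-SVP the barrier, counted from the separated molecules, rises by 4.0 kcal/mol; both barriers are in electronic energy in the gas phase. What happens with another functional on that basis set? From B3LYP-D3(BJ)/def2-SVP to PBE0-D3(BJ)/def2-SVP//B3LYP-D3(BJ)/def2-SVP the barrier, counted from the separated molecules, moves by 0.5 kcal/mol: the two values count as about the same; both barriers are in electronic energy in the gas phase. Now the basis set changes while the functional stays. From B3LYP-D3(BJ)/def2-SVP to B3LYP-D3(BJ)/def2-TZVP//B3LYP-D3(BJ)/def2-SVP the barrier, counted from the separated molecules, rises by 3.0 kcal/mol; both barriers are in electronic energy in the gas phase. Two further functionals remain to be tested on this new basis set. From B3LYP-D3(BJ)/def2-SVP to M06-2X/def2-TZVP//B3LYP-D3(BJ)/def2-SVP the barrier, counted from the separated molecules, rises by 8.6 kcal/mol; both barriers are in electronic energy in the gas phase. The remaining test is the last of the single points. From B3LYP-D3(BJ)/def2-SVP to ωB97X-D/def2-TZVP//B3LYP-D3(BJ)/def2-SVP the barrier, counted from the separated molecules, rises by 8.0 kcal/mol; both barriers are in electronic energy in the gas phase.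

Those are differences, and a sceptic also asks for the values they connect. The starting value is a barrier that comes to 23.6 kcal/mol above the separated molecules, in electronic energy at B3LYP-D3(BJ)/def2-SVP in the gas phase. In the same order of levels, the calculation next has a barrier that comes to 27.6 kcal/mol above the separated molecules, in electronic energy at B3LYP/def2-SVP//B3LYP-D3(BJ)/def2-SVP in the gas phase. Then comes a barrier that comes to 24.1 kcal/mol above the separated molecules, in electronic energy at PBE0-D3(BJ)/def2-SVP//B3LYP-D3(BJ)/def2-SVP in the gas phase. The change of basis set brings a barrier that comes to 26.6 kcal/mol above the separated molecules, in electronic energy at B3LYP-D3(BJ)/def2-TZVP//B3LYP-D3(BJ)/def2-SVP in the gas phase. The next single point has a barrier that comes to 32.2 kcal/mol above the separated molecules, in electronic energy at M06-2X/def2-TZVP//B3LYP-D3(BJ)/def2-SVP in the gas phase. The row closes with a barrier that comes to 31.6 kcal/mol above the separated molecules, in electronic energy at ωB97X-D/def2-TZVP//B3LYP-D3(BJ)/def2-SVP in the gas phase.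

One quantity is still missing: what separates the two ends of the step, with the saddle point left aside? The geometry's own level comes with a -44.9 kcal/mol reaction energy between the separate, relaxed molecules of the two sides, in electronic energy at B3LYP-D3(BJ)/def2-SVP in the gas phase. The next entry is a -40.9 kcal/mol reaction energy between the separate, relaxed molecules of the two sides, in electronic energy at B3LYP/def2-SVP//B3LYP-D3(BJ)/def2-SVP in the gas phase. Then stands a -50.8 kcal/mol reaction energy between the separate, relaxed molecules of the two sides, in electronic energy at PBE0-D3(BJ)/def2-SVP//B3LYP-D3(BJ)/def2-SVP in the gas phase. On the new basis set, the calculation has a -39.3 kcal/mol reaction energy between the separate, relaxed molecules of the two sides, in electronic energy at B3LYP-D3(BJ)/def2-TZVP//B3LYP-D3(BJ)/def2-SVP in the gas phase. The next single point brings a -41.9 kcal/mol reaction energy between the separate, relaxed molecules of the two sides, in electronic energy at M06-2X/def2-TZVP//B3LYP-D3(BJ)/def2-SVP in the gas phase. The final entry is a -42.8 kcal/mol reaction energy between the separate, relaxed molecules of the two sides, in electronic energy at ωB97X-D/def2-TZVP//B3LYP-D3(BJ)/def2-SVP in the gas phase.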